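The forecaster could see the drawn reaction, `C/[C:4](=[CH:8]\N)[CH2:1][OH:7]>>C[C:4]([CH:8](N)[OH:7])=[CH2:1]`, along with the bonds that change, the level and the medium. It could see no number of the calculation. In the reactant, O7 is the hydroxyl oxygen on C1. C1 is joined to C4, which carries a methyl group and is drawn double-bonded to C8, and C8 carries the amino group. In the product, O7 stands on C8 beside the amino group, and the double bond lies between C4 and C1. So C8-O7 forms and C1-O7 breaks, while C4-C8 drops to a single bond and C1-C4 rises to a double bond. The oxygen thus moves from one end of the three-carbon chain to the other.

The forecaster reasoned that O7 would bridge C1 and C8 in a four-centre arrangement with both carbon-oxygen bonds partly formed. The forecaster thought a shift of this kind awkward as a single concerted event. It reasoned that the barrier would be that of a tight, partly ionic structure, with cationic character on the allyl unit and negative charge on the oxygen. The forecaster argued that the amino group on C8 would ease the shift by donating its lone pair into the allylic system. The methyl group on C4 was thought to add a little further help. The forecaster judged that the four-membered cyclic structure should still be costly, and that the amino group should bring the figure down somewhat. The forecaster expected the two ends of the shift to lie close in energy. It inferred a central transition state from that balance and from the symmetric look of the shift. The forecaster also expected C1-O7 to be slightly shorter than C8-O7 at that point, since the amino-bearing terminus should accept the oxygen from further away.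

Energies come next, and here barriers are counted from the minimum at the reactant end of the path; unless something else is named they are given in electronic energy, in the gas phase, at ωB97M-V/def2-TZVP//B3LYP-D3(BJ)/def2-SVP. The step as a whole comes out with a reaction energy in electronic energy between the minima at the two ends of the path at ωB97M-V/def2-TZVP//B3LYP-D3(BJ)/def2-SVP in the gas phase that comes to -1.5 kcal/mol. For the climb, the calculation arrives at a barrier in electronic energy above the minimum at the reactant end of the path at ωB97M-V/def2-TZVP//B3LYP-D3(BJ)/def2-SVP in the gas phase that comes to 57.3 kcal/mol. The blind forecast of 37.0 kcal/mol for the barrier in electronic energy above the minimum at the reactant end of the path at ωB97M-V/def2-TZVP//B3LYP-D3(BJ)/def2-SVP in the gas phase lies 20.3 kcal/mol under the calculated value.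

The geometry of the two carbon-oxygen bonds is the next question. The bond that forms settles at C8-O7 at 1.43 Å at the product end of the path. On its way there, the optimised structure has C8-O7 at 2.28 Å at the transition state. The forecast of 2.12 Å for C8-O7 is 0.16 Å shorter than the calculated value. The bond that breaks sets out from C1-O7 at 1.42 Å at the reactant end of the path. Next comes C1-O7 at 2.21 Å at the transition state. The forecast of 2.02 Å for C1-O7 is 0.19 Å shorter than the calculated value.

Lengths alone leave open how far each bond has come, and for that question charges are IAO charges and bond orders are Wiberg bond orders in the IAO basis, at B3LYP-D3(BJ)/def2-SVP. The two bonds to oxygen show a C8-O7 bond order of 0.29 at the transition state and a C1-O7 bond order of 0.35. The carbon chain shows a C4-C8 bond order of 1.29 and a C1-C4 bond order of 1.54. The charges belong beside these figures. The oxygen carries -0.54 e on O7 at the reactant end of the path, and then -0.79 e on O7 at the transition state. The carbon that receives it has -0.04 e on C8 at the reactant end of the path, and then 0.11 e on C8 at the transition state. The carbon that gives it up has -0.02 e on C1 at the reactant end of the path, and then -0.14 e on C1 at the transition state.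

Set on a common scale, the bond orders give two figures: C8-O7 stands at 30% of its change in bond order, and C1-O7 stands at 64% of its change in bond order. C1-O7 is further along than C8-O7 at the transition state. The two forming and breaking bonds have made 47% of their change in bond order on average at the transition state. Along the path C1-O7 changes before C8-O7, and the path runs in one stage. The blind forecast that the transition state would be central holds: this is a central transition state.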